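Notes to self on the loss of dihydrogen from `[H]/N=C1/CO[C@H](C)O1`. What the forecaster could see: the drawn structures, the list of bonds that change, the level and the medium. What it could not see: any energy, any length, any bond order from the calculation.

The labelled reaction is `[H]/N=C1\O[C@@H](C)[O:3][CH2:5]1>>[H]/N=C1\O[C@@H](C)[O+:3]=[C-:5]1.[H][H]`. Reading it off the drawing: C5 is a ring methylene carbon that sits between the ring oxygen O3 and the imino carbon. It carries H5a and H5b. C5-H5a breaks, C5-H5b breaks, and H5a-H5b forms, so both hydrogens leave the same carbon as a pair. The five-membered ring keeps all its members. In the product C5 is drawn with a negative formal charge and O3 with a positive one, and O3-C5 rises to a double bond. The reacting atoms C5, H5a and H5b make a ring of three atoms at the transition state.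

Now the forecast. The forecaster reasoned that two bonds from carbon to hydrogen are traded for one bond between the hydrogens plus a weak dative interaction from O3, so the reaction should be strongly uphill. It reasoned that the push from O3 and the imino carbon would take something off the barrier, but that the barrier would stay outside ordinary thermal ranges. The forecaster pictured the two hydrogens swinging toward each other, and it expected their bond to be nearly formed at the top. The forecaster thought the motion would be unsymmetric, with one hydrogen migrating toward the other and the other staying closer to carbon. It expected the lone pair of O3 to help only once the geometry was far along, so the transition state should be late.

Next, the geometry. At the start the calculation gives C5-H5a measuring 1.10 Å at the reactant end of the path and C5-H5b measuring 1.11 Å. At the saddle point it gives 0.92 Å for H5a-H5b and 1.32 Å for C5-H5a and 1.89 Å for C5-H5b at the transition state, with a single imaginary frequency of 814i cm-1. For the electronic side, bond orders are Wiberg bond orders in the IAO basis and charges are IAO charges. On these measures the three forming and breaking bonds have made 51% of their change in bond order on average at the transition state, and the oxygen side shows an O3-C5 bond order of 1.28.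

For the energy I need the convention: barriers are counted from the minimum at the reactant end of the path; unless something else is named they are given in electronic energy, in the gas phase, at B3LYP-D3(BJ)/def2-SVP. The calculation gives an 87.5 kcal/mol barrier in electronic energy above the minimum at the reactant end of the path at B3LYP-D3(BJ)/def2-SVP in the gas phase. The other end of the path lies at a reaction energy of 78.0 kcal/mol in electronic energy between the minima at the two ends of the path at B3LYP-D3(BJ)/def2-SVP in the gas phase.

Verdicts, item by item. On the height of the climb, the blind forecast of 84.0 kcal/mol for the barrier in electronic energy above the minimum at the reactant end of the path at B3LYP-D3(BJ)/def2-SVP in the gas phase came out 3.5 kcal/mol too low. On the new bond between the hydrogens, the blind forecast of 0.95 Å for H5a-H5b at the transition state came out 0.03 Å too long, which counts as a hit. On the bond to the departing hydrogen, the forecast of 1.55 Å for C5-H5b came out 0.34 Å too short. On the position along the path, the blind forecast that the transition state would be late does not hold: the transition state is central.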